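The reactant `O=[c:6]1[o:3][c:2](-c2ccc(-c3ccccn3)s2)[n:1][s:4]1` is built on a five-membered ring that bears an exocyclic carbonyl oxygen and a thiophene ring, and the thiophene ring in turn carries a pyridine ring. Within the five-membered ring, C2 bears the thiophene ring and sits between N1 and O3, while C6 bears the carbonyl oxygen and sits between O3 and S4. N1 and S4 are bonded to each other. With labels on the reacting atoms, the step is `O=[c:6]1[o:3][c:2](-c2ccc(-c3ccccn3)s2)[n:1][s:4]1>>O=[C:6]=[O:3].c1ccc(-c2ccc([C:2]#[N+:1][S-:4])s2)nc1`. The step drawn here, read from left to right, is a loss of carbon dioxide from a 1,3,4-oxathiazol-2-one to a nitrile sulfide. Two bonds break: C2-O3 and S4-C6. On the right of the arrow, C6-O3 is drawn as a double bond in carbon dioxide. C2-N1 is drawn as a triple bond, with a formal positive charge on N1 and a formal negative charge on S4.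

The forecaster reasoned that S4-C6 would be the weaker of the two bonds, since sulfur would hold negative charge comfortably. It reasoned that C2-O3 would be shorter and stiffer, and that the aryl group on C2 would be pushed toward the nitrile end only once the ring had opened at sulfur. The forecaster concluded that S4-C6 would stretch first, that C2-O3 would then follow, and that a single transition state would carry the whole change in one stage. The transition state should sit midway. Conjugation with the aryl group should lower the barrier, while the high energy of the nitrile sulfide should raise it.

For the path itself, energies are given in electronic energy at B3LYP-D3(BJ)/def2-SVP in the gas phase, unless something else is named, and a barrier is counted from the minimum at the reactant end of the path. Charges are IAO charges and bond orders are Wiberg bond orders in the IAO basis. Look at C2-O3 and S4-C6 on the climb: 27% into the stretch of the path in which the bonds change, the electronic energy at B3LYP-D3(BJ)/def2-SVP in the gas phase stands at 26.1 kcal/mol above the minimum at the reactant end of the path; C2-O3 is 1.77 Å long (bond order 0.62), S4-C6 is 2.02 Å long (0.77).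

Do the two ring bonds change in one movement or in separate ones? The blind forecast that the path would run in one stage holds: along the path the bonds change in one stage. As for their sequence, the forecast that S4-C6 would change before C2-O3 along the path does not hold: along the path C2-O3 changes before S4-C6. C2-O3 reaches half of its change at 33% of the stretch of the path in which the bonds change, and S4-C6 reaches half of its change at 49% of that stretch.

Where does the transition state lie? The transition state comes at 49% of that stretch. At the transition state, S4-C6 is less advanced than C2-O3. In terms of bond change, the blind forecast that the transition state would be central does not hold: the two breaking bonds have made 62% of their change in bond order at the transition state, on average: by that measure (under 40% early, over 60% late) it is late; where it lies on the way, in per cent of the stretch, is another measure.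

How high is this saddle point? The calculation arrives at a barrier in electronic energy above the minimum at the reactant end of the path at ωB97M-V/def2-TZVP//B3LYP-D3(BJ)/def2-SVP in the gas phase that comes to 42.2 kcal/mol. Beside it stands a barrier in electronic energy above the minimum at the reactant end of the path at B3LYP-D3(BJ)/def2-SVP in the gas phase that comes to 33.9 kcal/mol. The blind forecast of 31.0 kcal/mol for the barrier in electronic energy above the minimum at the reactant end of the path at B3LYP-D3(BJ)/def2-SVP in the gas phase lies 2.9 kcal/mol under the calculated value.

Beyond the saddle point, attention returns to C2-O3 and S4-C6: 97% into the stretch of the path in which the bonds change, the electronic energy at B3LYP-D3(BJ)/def2-SVP in the gas phase stands at 19.6 kcal/mol above the minimum at the reactant end of the path; C2-O3 is 2.45 Å long (bond order 0.02), S4-C6 is 2.69 Å long (0.11). The point at 97% of that stretch is not the path's end: its energy stands 12.0 kcal/mol above the minimum at the product end of the path. The calculation finds a 7.6 kcal/mol reaction energy in electronic energy between the minima at the two ends of the path at B3LYP-D3(BJ)/def2-SVP in the gas phase. On the same geometries the more reliable ωB97M-V/def2-TZVP gives this step a reaction energy of +17.8 kcal/mol.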